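The bonds that have to be made and broken are named by the atom labels of the reaction `C[C:8](=[O:3])[C:10](c1ccccn1)=[C:5]=[O:1].C1C[C:4](=[O:9])C1>>C[C:8]1=[C:10](c2ccccn2)[C:5](=[O:1])[O:9][C:4]2(CCC2)[O:3]1`. The step drawn here, read from left to right, is a [4+2] cycloaddition of an alpha-oxoketene with a carbonyl compound to a 1,3-dioxin-4-one. O3-C4 and C5-O9 are the two new bonds of the product, and each joins an oxygen of one reactant to a carbon of the other. One reactant, `C[C:8](=[O:3])[C:10](=[C:5]=[O:1])c1ccccn1`, is a ketene: C5 carries O1 by a double bond and is doubly bonded to C10 on its other side. C10 bears two substituents, an acetyl group and a pyridine ring. The acetyl carbon is C8, which holds the carbonyl oxygen O3 and a methyl group; the pyridine ring is attached through the carbon next to its nitrogen. The other reactant, `[O:9]=[C:4]1CCC1`, is cyclobutanone, a four-membered carbon ring with one carbonyl group. Its carbonyl carbon is C4 and its oxygen is O9, and two methylene groups flank C4. The product, `C[C:8]1=[C:10](c2ccccn2)[C:5](=[O:1])[O:9][C:4]2(CCC2)[O:3]1`, holds a six-membered ring with two ring oxygens, and one carbon of that ring is shared with a four-membered carbon ring. Going round the larger ring, the atoms are C8, C10, C5, O9, C4 and O3. C4 is now bonded to two oxygens and two methylene groups, and O1 is the carbonyl oxygen on C5, outside the ring. C4-O9 drops to a single bond. O3-C8 drops to a single bond, and C10-C5 drops to a single bond as well. C8-C10 rises to a double bond. The comparison is of electronic energies in the gas phase; the two levels differ in how the energy is computed, not in the structures: the geometries are those of B3LYP-D3(BJ)/def2-SVP; by reaction energy is meant the difference between the separate, relaxed molecules of the two sides. This step's reaction energy reads -29.7 kcal/mol at M06-2X/def2-TZVP and -28.1 kcal/mol at ωB97M-V/def2-TZVP: the reaction energy shifts by +1.6 kcal/mol. Within the class, over 473 counted steps, the same change of level shifts the reaction energy by +1.9 kcal/mol in the median, by +1.2 kcal/mol to +2.5 kcal/mol in eight of ten; this step is among those counted and lies inside that span. As to a further step of the class, add 1.9 kcal/mol to its reaction energy at M06-2X/def2-TZVP to estimate the one at ωB97M-V/def2-TZVP, with a margin of 0.7 kcal/mol, as far as that span reaches from the median; the margin is on the shift between the two levels alone, not on how accurate either level is. Worked on this step, -29.7 kcal/mol plus 1.9 kcal/mol makes -27.8 kcal/mol; the calculation at ωB97M-V/def2-TZVP has -28.1 kcal/mol; the difference, 0.3 kcal/mol, is inside the margin.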